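Two groups sit next to the reacting atoms in `C[Si](C)(C)C[C:3]([N-:1][N+:2]#[C:6]C)=[O:5]>>C[Si](C)(C)C[c:3]1[n:1][n:2][c:6](C)[o:5]1`: a trimethylsilylmethyl group on C3 and a methyl group on C6. The step drawn here, read from left to right, is a ring closure of an N-acyl nitrile imine to a 1,3,4-oxadiazole. The reactant `C[C:6]#[N+:2][N-:1][C:3](=[O:5])C[Si](C)(C)C` is an open chain and neutral as a whole. Its carbonyl carbon C3 is double-bonded to O5 and single-bonded to N1. N1 bears a formal negative charge and is bonded to N2. N2 bears a formal positive charge and is triply bonded to C6. One methylene carbon stands between C3 and silicon, and three methyl groups on silicon complete that substituent. Neither N1 nor N2 carries a hydrogen. O5 and C6 stand at the two ends of a chain of five atoms, running O5, C3, N1, N2, C6, and no bond joins these two ends in the reactant. One bond forms in the step: C6-O5 is the new bond, and it closes that chain. No bond breaks. Three bonds change their order as drawn. N1-C3 rises to a double bond. C3-O5 drops to a single bond. C6-N2, triple in the reactant, becomes a double bond. The product `C[c:6]1[n:2][n:1][c:3](C[Si](C)(C)C)[o:5]1` is a neutral five-membered ring of two carbons, two adjacent nitrogens and one oxygen. In it O5 bridges C3 and C6, C3 bears the trimethylsilylmethyl group, C6 bears the methyl group, and the two formal charges are gone. Counted from the reactant at its lowest located minimum: electronic energies, gas phase, geometries from B3LYP-D3(BJ)/def2-SVP throughout. This step's barrier reads 7.4 kcal/mol at B3LYP/def2-SVP and 6.5 kcal/mol at B3LYP-D3(BJ)/def2-SVP, a move by -0.9 kcal/mol. In its class, 97 steps computed alike, the same change comes to -1.1 kcal/mol in the median and to between -1.2 kcal/mol and -0.8 kcal/mol in eight of ten: this step lies inside that span. In eight of ten or more of these steps the class's median, added to the barrier at B3LYP/def2-SVP, gave the barrier at B3LYP-D3(BJ)/def2-SVP to within 0.3 kcal/mol: on a next step of the class computed alike allow for that much. For this step too the sum came within the allowance: 6.3 kcal/mol, 0.2 kcal/mol from its barrier at B3LYP-D3(BJ)/def2-SVP; taken as it is, the barrier at B3LYP/def2-SVP misses that at B3LYP-D3(BJ)/def2-SVP by 0.9 kcal/mol; this step is one of the 97 steps counted.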